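Notes on one step, for later. What the forecaster could see: the drawn structures, the bonds that change, the level and the medium. What it could not see: any number from the calculation.

The step as drawn: `n1nn(C(C)(C)C)c(n1)[C@@H](c1ccnc2ccc(cc21)OC)[N:9](C)C.C[CH2:5][Br:1]>>COc1ccc2nccc(c2c1)[C@@H]([N+:9](C)(C)[CH2:5]C)c1n(C(C)(C)C)nnn1.[Br-:1]`

In kind, the step is an SN2 attack on an alkyl halide by a tertiary amine.

Reading the drawing, N9 in the substrate carries two methyl groups and one carbon that bears two ring systems. In the bromoethane, C5 is the methylene carbon and it is bonded to Br1. N9-C5 forms and C5-Br1 breaks. In the product N9 carries a positive formal charge, and Br1 is a bromide ion.

The forecaster reasoned that two neutral molecules becoming a charged pair would get poor stabilisation. It expected the groups on N9 to impede the attack. It thought the two rings would draw density from the lone pair of N9. It also expected the methyl group on C5 to add a cost at the approach. The forecaster argued that bromide should be a good leaving group. It assumed that the large substrate would give some help through its polarisability. The forecaster weighed these costs against these helps to reach its barrier. It expected C5-Br1 to be stretched clearly beyond its normal length at the transition state, with bromide departure well begun. It expected N9-C5 to stay longer than a finished ammonium bond. The forecaster reasoned that the groups around N9 would keep the approach from getting tight.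

Now the calculation. The origin of the structures and energies is the neural network potential OrbMol v2. For the energies, barriers start from the separated molecules, as gas-phase electronic energy, unless said otherwise.

The step has a 25.7 kcal/mol barrier. The blind forecast of 25.0 kcal/mol for the barrier turned out 0.7 kcal/mol too low. The path began from one starting conformer.

Next, the geometry of the saddle point. The three reacting atoms form an angle N9-C5-Br1 of 162° in the transition state. Charges and Wiberg bond orders were computed with GFN2-xTB. The two changing bonds appear with N9-C5 with a bond order of 0.36 at the saddle point and C5-Br1 with a bond order of 0.51.

Now the lengths. For the breaking bond, the bromoethane has C5-Br1 at 1.96 Å at the path's start, and the saddle point has C5-Br1 measuring 2.55 Å in the transition state. The forecast of 2.50 Å for C5-Br1 turned out 0.05 Å too short.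

The forming bond appears in the product with N9-C5 measuring 1.53 Å at the path's product end, and the saddle point has an N9-C5 length of 2.00 Å at the transition state. The guess of 2.08 Å for N9-C5 lay 0.08 Å too long. The potential was built to copy ωB97M-V/def2-TZVPD.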